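In `F[C:9]([CH:3]=[CH2:7])=[CH2:2].Fc1ccc(C[CH:6]=[O:8])cc1>>Fc1ccc(C[C@@H:6]2[CH2:7][CH:3]=[C:9](F)[CH2:2][O:8]2)cc1`, a fluorine sits on C9, the inner diene carbon next to the methylene end C2, while C3 links C9 to the other methylene end, C7. The aldehyde carbon C6 bears O8 and a benzyl group with a fluorine on its ring. C7-C6 forms and C2-O8 forms, so the drawn product has a ring of six atoms in which O8 is bonded to C6 and C2. C3-C9 rises to a double bond, whereas C7-C3, C9-C2 and C6-O8 each drop to a single bond. The step drawn here, read from left to right, is a hetero-Diels-Alder reaction of a diene with a heterodienophile.

The forecaster reasoned that an unactivated aldehyde carbonyl was a poor dienophile with no Lewis acid to lower its orbital. The forecaster judged that the fluorine on C9 left the diene only weakly activated. A sluggish concerted step would be the outcome of these two points. The forecaster argued that the strong carbonyl pi bond would make the step less exothermic than an all-carbon one. The cyclic ether should still lie clearly below the reactants.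

The setting, unless another is named: electronic energy, ωB97M-V/def2-TZVP//B3LYP-D3(BJ)/def2-SVP, the gas phase, with a barrier measured from the separated molecules. The saddle point then stands at a barrier that comes to 28.2 kcal/mol above the separated molecules, in electronic energy at ωB97M-V/def2-TZVP//B3LYP-D3(BJ)/def2-SVP in the gas phase. The blind forecast of 28.0 kcal/mol for the barrier in electronic energy above the separated molecules at ωB97M-V/def2-TZVP//B3LYP-D3(BJ)/def2-SVP in the gas phase turned out 0.2 kcal/mol too low, which counts as a hit.

The first correction to the bare energy leads to a barrier that comes to 30.2 kcal/mol above the separated molecules, in electronic energy with zero-point energy at ωB97M-V/def2-TZVP//B3LYP-D3(BJ)/def2-SVP in the gas phase. The enthalpy of activation is the heat content of the saddle point minus that of the starting point, with the energy of molecular motion included at constant pressure. The next entry is a barrier that comes to 29.2 kcal/mol above the separated molecules, in enthalpy at ωB97M-V/def2-TZVP//B3LYP-D3(BJ)/def2-SVP in the gas phase. The step to free energy brings a barrier that comes to 44.4 kcal/mol above the separated molecules, in free energy (harmonic, 1 atm) at ωB97M-V/def2-TZVP//B3LYP-D3(BJ)/def2-SVP in the gas phase. A separate handling of the soft vibrations yields a barrier that comes to 44.7 kcal/mol above the separated molecules, in free energy (low modes after Grimme, 1 atm) at ωB97M-V/def2-TZVP//B3LYP-D3(BJ)/def2-SVP in the gas phase. A new standard state yields a barrier that comes to 42.5 kcal/mol above the separated molecules, in free energy (harmonic, 1 M) at ωB97M-V/def2-TZVP//B3LYP-D3(BJ)/def2-SVP in the gas phase. With both changes in place, the calculation reaches a barrier that comes to 42.8 kcal/mol above the separated molecules, in free energy (low modes after Grimme, 1 M) at ωB97M-V/def2-TZVP//B3LYP-D3(BJ)/def2-SVP in the gas phase.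

The count can also begin at the complex that the two partners form at the reactant end of the path. From that minimum the same saddle point shows a barrier that comes to 29.5 kcal/mol above the complex of the two partners, in electronic energy at ωB97M-V/def2-TZVP//B3LYP-D3(BJ)/def2-SVP in the gas phase. The corresponding count for the free energy shows a barrier that comes to 34.8 kcal/mol above the complex of the two partners, in free energy (harmonic, 1 atm) at ωB97M-V/def2-TZVP//B3LYP-D3(BJ)/def2-SVP in the gas phase.

The path leads on to the ring. The two sides differ by a reaction energy of -26.8 kcal/mol between the separate, relaxed molecules of the two sides, in electronic energy at ωB97M-V/def2-TZVP//B3LYP-D3(BJ)/def2-SVP in the gas phase. The blind forecast of -20.0 kcal/mol for the reaction energy in electronic energy between the separate, relaxed molecules of the two sides at ωB97M-V/def2-TZVP//B3LYP-D3(BJ)/def2-SVP in the gas phase turned out 6.8 kcal/mol too high. The path itself spans a reaction energy of -25.6 kcal/mol between the minima at the two ends of the path, in electronic energy at ωB97M-V/def2-TZVP//B3LYP-D3(BJ)/def2-SVP in the gas phase. The geometry method gives a reaction energy of -24.2 kcal/mol between the minima at the two ends of the path, in electronic energy at B3LYP-D3(BJ)/def2-SVP in the gas phase.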